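In `C[Si:2](C)(C)[O:4]/[CH:8]=[CH:3]\[C:5](C(F)F)=[O:7]>>C[Si:2](C)(C)[O:7]/[C:5](C(F)F)=[CH:3]\[CH:8]=[O:4]`, the new bond O7-Si2 forms and O4-Si2 breaks. As drawn, from left to right, this step is a 1,5-shift of a silyl group between the two oxygens of a silyl enol ether of a 1,3-dicarbonyl compound. The reactant `C[Si:2](C)(C)[O:4]/[CH:8]=[CH:3]\[C:5](=[O:7])C(F)F` carries a trimethylsilyl group on O4, and O4 is bonded to C8, a carbon that holds one hydrogen. C8 is joined by a double bond to C3, which also holds one hydrogen, and C3 is joined by a single bond to C5. C5 is the carbonyl carbon of a ketone: it has a double bond to O7 and bears a difluoromethyl group. In the product `C[Si:2](C)(C)[O:7]/[C:5](=[CH:3]\[CH:8]=[O:4])C(F)F`, the trimethylsilyl group stands on O7, and O4 is the oxygen of an aldehyde with C8 as its carbonyl carbon. C5-C3 rises to a double bond, and C8-O4 rises to a double bond. O7-C5 drops to a single bond, and C3-C8 drops to a single bond. As drawn, the double bond of the reactant has O4 and C5 on the same side, and the double bond of the product has O7 and C8 on the same side. One level serves throughout, B3LYP-D3(BJ)/def2-SVP, and the energies are electronic; a barrier is counted from the reactant at its lowest located minimum; nothing was optimised in a solvent model: the gas-phase geometries are kept, and the energy in such a model is computed on them as they are. This step has a barrier of 12.3 kcal/mol in a conductor-like polarizable continuum model of acetonitrile and one of 12.1 kcal/mol in the SMD (solvation model based on density) continuum model of acetonitrile: a change of -0.2 kcal/mol. Taking the 171 counted steps of the class together, this change of model moves the barrier by -0.2 kcal/mol in the median; -0.3 kcal/mol to -0.2 kcal/mol covers eight of ten steps; this step is one of the counted; it lies at the upper edge of that span. As for a further step of this class, the estimate of the barrier in the SMD model of acetonitrile is the value in the conductor-like model of acetonitrile less 0.2 kcal/mol; that estimate has a margin of 0.1 kcal/mol (so far does the span reach from its median); no error of a continuum model is in that margin, only the spread of the shift. For the step at hand, 12.3 kcal/mol less 0.2 kcal/mol gives 12.1 kcal/mol, the very value computed in the SMD model of acetonitrile, to the tenth; with nothing taken off the gap would be 0.2 kcal/mol.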